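How high is the barrier of the step `[H]/N=[C-:1]/[N+:7](=[N:4]/C)[CH3:6]>>[H]/N=[C:1](/[N:7]=[N:4]/C)[CH3:6]`, and how much does that figure depend on the kind of calculation?

C6-C1 has to be made and C6-N7 has to be broken. A class here gathers steps in which the same bonds change; in this step a carbon-carbon bond forms and a carbon-nitrogen bond breaks; its fellow members are steps that start from one molecule, from a public data set, recomputed here. For the class it counts which bonds change and which of them share an atom, nothing else in the molecule; no member has more than 10 non-hydrogen atoms.

Let us go through the reactant atom by atom. It holds six non-hydrogen atoms and no ring. At one end stands a nitrogen that carries one hydrogen and is double-bonded to C1. C1 bears a formal negative charge and has two neighbours, that nitrogen and N7. N7 bears a formal positive charge and has three neighbours: C1, the methyl carbon C6, and N4, to which it is double-bonded. N4 carries a second methyl group. The two formal charges stand on directly bonded atoms, and the molecule as a whole is neutral. C6 has C6-N7 as its one bond to a non-hydrogen atom, and N7 is bonded directly to C1, so the methyl group passes between neighbouring atoms. The product is an isomer of the reactant. What is new in it is the methyl group on C1, which has three neighbours and no formal charge, while N7 has two neighbours and no formal charge.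

Counted from the minimum at the reactant end of the path: electronic energies, gas phase, geometries from B3LYP-D3(BJ)/def2-SVP throughout. At B3LYP-D3(BJ)/def2-SVP this step's barrier is 29.7 kcal/mol, at ωB97M-V/def2-TZVP 32.3 kcal/mol: a move by +2.6 kcal/mol. Of its class 155 steps are computed alike: for them that move has a median of +0.3 kcal/mol, and eight of ten lie between -5.1 kcal/mol and +6.3 kcal/mol: this step lies inside that span. In the median the class hardly moves, by +0.3 kcal/mol: what matters is the allowance; take the barrier at B3LYP-D3(BJ)/def2-SVP of a next step computed alike and add the median of its class; the barrier at ωB97M-V/def2-TZVP should lie within 6.0 kcal/mol of that: in the class itself that held for eight of ten or more of the steps. Taken as it is, this step's barrier at B3LYP-D3(BJ)/def2-SVP misses the one at ωB97M-V/def2-TZVP by 2.6 kcal/mol; with the median added the sum reads 30.0 kcal/mol and misses by 2.3 kcal/mol: within the allowance. This step is itself among the 155 steps counted.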